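The forecaster could see the drawn structures and the bonds that change; it could see no energy, no length and no bond order of the calculation. The step before it was `C/[N:3]=[N+:4](\C)[N-:9]C1CC1.C[CH:1]=[CH2:8]>>C[N:3]1[N:4](C)[N:9](C2CC2)[CH2:8][C@@H:1]1C`. The step drawn here, read from left to right, is a 1,3-dipolar cycloaddition of an azimine to an alkene. Partner A is `C/[N:3]=[N+:4](\C)[N-:9]C1CC1`, which bears N3, N4 and N9, and partner B is `[CH2:8]=[CH:1]C`, which bears C1 and C8.

What does the drawing itself offer? N3 carries a methyl group and is double-bonded to N4, which bears a second methyl group and the formal positive charge. N9 holds the formal negative charge and the cyclopropyl group. In partner B, C1 carries the methyl group and C8 is the methylene end. Two bonds form, N3-C1 and N9-C8, and they close a ring of five atoms. In that ring N3-N4 and C1-C8 each drop to a single bond.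

How high should the climb from the complex of the two partners be? The forecaster reasoned that a dipole without stabilising conjugation would hold the barrier down. It reasoned that an alkene without activation would push the barrier up. It judged that the two effects would pull against each other.

How long should the two forming bonds be at the transition state? The forecaster assumed that the filled orbital of the dipole would meet the empty orbital of the alkene. It reasoned that N9 would be the richer end of the dipole. It judged that the cyclopropyl group would do little to calm that charge. The forecaster expected C8 to be the more open carbon and to have the larger orbital coefficient. N9-C8 should then be the shorter of the two forming bonds. The forecaster thought that N3-C1 would be longer because a methylated nitrogen would be meeting a methylated carbon with a weaker electronic match.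

What should the transition state look like as a whole? The forecaster pictured a fair amount of bonding at that point. It pictured a ring that would still be open. It concluded that the transition state would be central.

The lengths come one bond at a time. The optimised saddle point has N3-C1 at 2.13 Å at the transition state. The forecast of 2.35 Å for N3-C1 came out 0.22 Å too long. For the bond at the cyclopropyl end, the same structure has N9-C8 at 2.13 Å. The forecast of 2.18 Å for N9-C8 came out 0.05 Å too long, which counts as a hit. At the close of the path the ring has N3-C1 at 1.48 Å at the product end of the path and N9-C8 at 1.46 Å.

What does the bonding say about the saddle point? Charges are IAO charges and bond orders are Wiberg bond orders in the IAO basis, at B3LYP-D3(BJ)/def2-SVP. The two new bonds stand as N3-C1 with a bond order of 0.37 at the transition state and N9-C8 with a bond order of 0.38. The bonds of the old framework show N3-N4 with a bond order of 1.28, N4-N9 with a bond order of 1.27 and C1-C8 with a bond order of 1.51. On average the two forming bonds stand at 38% of their change in bond order. At the transition state, N9-C8 and N3-C1 are about equally far along. Along the path the bonds change in one stage, and along the path N9-C8 and N3-C1 change together. As to the look of the transition state, the blind forecast that the transition state would be central does not hold: this is an early transition state.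

Last comes the energy. The setting, unless another is named: electronic energy, ωB97M-V/def2-TZVP//B3LYP-D3(BJ)/def2-SVP, the gas phase, with a barrier measured from the complex of the two partners. Over the whole step the calculation arrives at a reaction energy that comes to -34.7 kcal/mol in electronic energy between the minima at the two ends of the path at ωB97M-V/def2-TZVP//B3LYP-D3(BJ)/def2-SVP in the gas phase. Now the climb itself. It can be split into the cost of bending each partner and the return from their contact. The 9.2 kcal/mol of electronic energy to distort partner A, the 8.2 kcal/mol of electronic energy to distort partner B and the electronic interaction energy of -12.3 kcal/mol between them add up to the barrier of 5.1 kcal/mol in electronic energy above the separated molecules at B3LYP-D3(BJ)/def2-SVP in the gas phase. The climb for this step comes to a barrier of 16.6 kcal/mol in electronic energy above the complex of the two partners at ωB97M-V/def2-TZVP//B3LYP-D3(BJ)/def2-SVP in the gas phase. The blind forecast of 18.0 kcal/mol for the barrier in electronic energy above the complex of the two partners at ωB97M-V/def2-TZVP//B3LYP-D3(BJ)/def2-SVP in the gas phase came out 1.4 kcal/mol too high, which counts as a hit.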